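Look first at what sits on the reacting atoms. In `CC[N+:9](=[CH2:5])[O-:8]` the carbon C5 is a plain methylene end, N9 carries an ethyl group and a formal positive charge, and O8 carries the formal negative charge. In `C[C:4]([N+](=O)[O-])=[CH2:7]` the carbon C4 bears both a methyl group and a nitro group, while C7 is again a methylene end. What has to happen? C5-C4 forms and O8-C7 forms, and the result is `CC[N:9]1[CH2:5][C@@:4](C)([N+](=O)[O-])[CH2:7][O:8]1`, a five-membered ring as drawn, with C4 now bonded to four non-hydrogen neighbours. In the same step C5-N9 drops to a single bond and C4-C7 drops to a single bond.

How high should the climb be? The forecaster reasoned that the nitro group makes the alkene a willing partner for the oxygen end of the other molecule. It thought that additions of this kind start from a small intrinsic cost, and that the two groups on C4 and the endo arrangement would push that cost up somewhat. For the reaction energy, the forecaster argued that trading two pi bonds for two sigma bonds should release a great deal. It expected part of that gain to be spent on the lost conjugation between nitro group and alkene and on the new ring with its quaternary carbon.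

Before any energy, fix the convention: the level is ωB97M-V/def2-TZVP//B3LYP-D3(BJ)/def2-SVP in the gas phase and the energies are given in electronic energy, unless something else is named; a barrier is counted from the separated molecules. For the endo saddle point, where the reacting atoms form a ring of five, the calculation finds a barrier in electronic energy above the separated molecules at ωB97M-V/def2-TZVP//B3LYP-D3(BJ)/def2-SVP in the gas phase that comes to 6.0 kcal/mol. On the height of that climb, the blind forecast of 15.0 kcal/mol for the barrier in electronic energy above the separated molecules at ωB97M-V/def2-TZVP//B3LYP-D3(BJ)/def2-SVP in the gas phase lies 9.0 kcal/mol over the calculated value. And the other side of the path? The product comes with a -33.6 kcal/mol reaction energy in electronic energy between the separate, relaxed molecules of the two sides at ωB97M-V/def2-TZVP//B3LYP-D3(BJ)/def2-SVP in the gas phase. The blind forecast of -30.0 kcal/mol for the reaction energy in electronic energy between the separate, relaxed molecules of the two sides at ωB97M-V/def2-TZVP//B3LYP-D3(BJ)/def2-SVP in the gas phase lies 3.6 kcal/mol over the calculated value.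

Now keep the geometries and change only the level. What does each one say? Set side by side, the barrier in electronic energy above the separated molecules in the gas phase, always with the saddle point and the minima on both sides as optimised at B3LYP-D3(BJ)/def2-SVP, comes to 0.7 kcal/mol at B3LYP-D3(BJ)/def2-SVP, 3.3 kcal/mol at M06-2X/6-311+G(d,p), 6.0 kcal/mol at ωB97X-D/6-311+G(d,p), 2.8 kcal/mol at ωB97X-D/def2-SVP and 6.0 kcal/mol at ωB97M-V/def2-TZVP. You can also count each step from the geometry's own level. To begin, in electronic energy in the gas phase, the change from B3LYP-D3(BJ)/def2-SVP to ωB97X-D/def2-SVP//B3LYP-D3(BJ)/def2-SVP raises the barrier, counted from the separated molecules, by 2.0 kcal/mol. Next, in electronic energy in the gas phase, the change from B3LYP-D3(BJ)/def2-SVP to M06-2X/6-311+G(d,p)//B3LYP-D3(BJ)/def2-SVP raises the barrier, counted from the separated molecules, by 2.5 kcal/mol. Finally, in electronic energy in the gas phase, the change from B3LYP-D3(BJ)/def2-SVP to ωB97X-D/6-311+G(d,p)//B3LYP-D3(BJ)/def2-SVP raises the barrier, counted from the separated molecules, by 5.2 kcal/mol.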